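The forecaster could see the structures, the bonds that change, the level and the medium, and it could see no number of the calculation. What lay open to it was the drawing. That drawing is `Cl[C:1]#[N+:2][N-:5]c1ccccc1.C[C:3](CO)=[CH2:8]>>C[C@@:3]1(CO)[C:1](Cl)=[N:2][N:5](c2ccccc2)[CH2:8]1`.

The step drawn here, read from left to right, is a 1,3-dipolar cycloaddition of a nitrile imine to an alkene.

Partner A is `Cl[C:1]#[N+:2][N-:5]c1ccccc1`, which bears C1, N2 and N5, and partner B is `[CH2:8]=[C:3](C)CO`, which bears C3 and C8. In the drawing of partner A, C1 is triple-bonded to N2, N2 bears a formal positive charge and N5 a formal negative one. C1 also carries the chlorine and N5 the phenyl ring. Partner B has a double bond between C3 and C8. C3 carries the methyl and hydroxymethyl groups, and C8 is a methylene end. Two bonds form, C1-C3 and N5-C8, and C1, N2, N5, C8 and C3 close into a five-membered ring. The product keeps the chlorine on C1 and the phenyl ring on N5, and it shows a double bond between C1 and N2 and a single bond between C3 and C8.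

What should such a step look like from the structures alone? The forecaster reasoned that bringing two molecules together would cost entropy and that the free energy barrier from the separated molecules would carry that cost. The forecaster expected the methyl and hydroxymethyl groups on C3 to stretch the C1-C3 distance at the transition state. The forecaster reasoned that C1 was the more reactive end of the dipole and that C1-C3 would still be a shorter contact than N5-C8. The forecaster pictured both forming bonds as still long and the dipole as mildly bent. The transition state should then lie early on the path.

How high is the barrier in the calculation? Unless something else is named, an energy here is a free energy (low modes after Grimme, 1 M) at ωB97M-V/def2-TZVP on geometries from B3LYP-D3(BJ)/def2-SVP in the gas phase and a barrier is counted from the separated molecules. The calculation gives a 16.8 kcal/mol barrier in free energy (low modes after Grimme, 1 M) above the separated molecules at ωB97M-V/def2-TZVP//B3LYP-D3(BJ)/def2-SVP in the gas phase. The blind forecast of 22.0 kcal/mol for the barrier in free energy (low modes after Grimme, 1 M) above the separated molecules at ωB97M-V/def2-TZVP//B3LYP-D3(BJ)/def2-SVP in the gas phase proved 5.2 kcal/mol too high.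

What does it cost to bring each partner into its shape at the transition state? The electronic distortion energy of partner A at B3LYP-D3(BJ)/def2-SVP in the gas phase, 8.4 kcal/mol, is larger than that of partner B, 3.2 kcal/mol. Beside these stands an electronic interaction energy of -12.1 kcal/mol between the two distorted partners at the transition state at B3LYP-D3(BJ)/def2-SVP in the gas phase.

Is there a stop on the way from the separated molecules to the ring? The path has a single stage. And how much energy separates the two sides of the drawn reaction? The computed step comes with a -60.3 kcal/mol reaction energy in free energy (low modes after Grimme, 1 M) between the separate, relaxed molecules of the two sides at ωB97M-V/def2-TZVP//B3LYP-D3(BJ)/def2-SVP in the gas phase.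

Now the contact that joins C1 to the carbon bearing the methyl and hydroxymethyl groups. The optimised structures have a C1-C3 distance of 1.52 Å at the product end of the path and a C1-C3 distance of 2.42 Å at the transition state. The forecast of 2.25 Å for C1-C3 proved 0.17 Å too short.

The other new bond joins the phenyl-bearing N5 to the methylene end C8. Here the calculation finds an N5-C8 distance of 1.47 Å at the product end of the path and an N5-C8 distance of 2.50 Å at the transition state. The forecast of 2.45 Å for N5-C8 proved 0.05 Å too short, which counts as a hit.

Charges are IAO charges and bond orders are Wiberg bond orders in the IAO basis, at B3LYP-D3(BJ)/def2-SVP. How much bonding do these two contacts carry? The bond order of C1-C3 at the transition state, 0.19, and that of N5-C8, 0.17, are about the same. The other bonds among the reacting atoms appear as C1-N2 with a bond order of 1.99 at the transition state, N2-N5 with a bond order of 1.41 and C3-C8 with a bond order of 1.68.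

How much charge has crossed between the partners? Partner A has taken up 0.05 e of charge at the transition state, and partner B has given up 0.05 e of charge at the transition state. At the carbon end of partner A the calculation has C1 with a charge of -0.11 e at the reactant end of the path and C1 with a charge of -0.08 e at the transition state. At the methylene end of partner B it has C8 with a charge of -0.32 e at the reactant end of the path and C8 with a charge of -0.29 e at the transition state.

How far have the forming bonds come? C1-C3 has covered 19% of the way to its product bond order, and N5-C8 has covered 18% of the way to its product bond order. The two forming bonds have made 18% of their change in bond order on average.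

That leaves the look of the transition state. The blind forecast that the transition state would be early holds: this is an early transition state.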